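`C[c:3]1[cH:4][cH:9]c(=O)o[cH:1]1.FC(F)(F)[C:5]#[CH:7]>>C[C:3]1=[CH:4][C@@H:9]2C(=O)O[C@H:1]1[CH:7]=[C:5]2C(F)(F)F`

`C[c:3]1[cH:4][cH:9]c(=O)o[cH:1]1.c1ccc([C:5]#[CH:7])nc1>>C[C:3]1=[CH:4][C@H:9]2C(=O)O[C@@H:1]1[CH:7]=[C:5]2c1ccccn1`

The two reactions shown share their class: either one, taken from left to right as drawn, is a Diels-Alder reaction of a 2-pyrone with an alkyne.

Both reactions start from the same pyrone, with its methyl group on C3. Going round the ring from there: C3, C4, C9, the carbonyl carbon, the ring oxygen, C1, and back to C3. Its partner on the left-hand side is a terminal alkyne, with C5 triple-bonded to C7 and a hydrogen on C7. In the trifluoromethyl member, C5 bears a trifluoromethyl group. In the 2-pyridyl member, C5 bears a 2-pyridyl ring, attached through the ring carbon next to the ring nitrogen. That is the one changed group.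

The right-hand side of each reaction is a single bridged molecule. C9 and C1 are its bridgeheads, joined by three two-atom bridges: C4 and C3, the carbonyl carbon and the ring oxygen, and C5 and C7.

Two bonds are new on the right: C9-C5 and C1-C7. No bond between two atoms is gone. Written with localised bonds, the pyrone has double bonds at C9-C4 and C3-C1. Both drop to single bonds, and C4-C3 rises to a double bond. C5-C7, a triple bond on the left, is a double bond on the right.

The changed group stands directly on C5 on both sides, so it sits on an atom whose bonds change: on the left on an alkyne carbon, on the right on the alkene carbon that is bonded to C9.

Either member's reaction energy is a difference between the separate, relaxed molecules of the two sides: right-hand side less left-hand side; structures are not part of the comparison: reactants and products are the gas-phase ones in both media; the level B3LYP-D3(BJ)/def2-SVP and electronic energy are common to the four reaction energies; lower means further towards the negative; at 1.0 kcal/mol or less apart, two reaction energies are too close to call.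

Taken in the gas phase, the reaction energy is -45.9 kcal/mol in the trifluoromethyl member's case and -42.7 kcal/mol in the 2-pyridyl member's; the trifluoromethyl member's reaction energy is the lower of the two, by 3.2 kcal/mol.

In a conductor-like polarizable continuum model of acetonitrile, -44.6 kcal/mol is computed as the reaction energy of the trifluoromethyl member, -40.1 kcal/mol as that of the 2-pyridyl member; the trifluoromethyl member's reaction energy is the lower of the two, by 4.5 kcal/mol.

The 2-pyridyl member's reaction energy less the trifluoromethyl member's equals the energy of an exchange on paper, in which the 2-pyridyl member's reaction runs forwards and the trifluoromethyl member's backwards.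

As the medium changes, the trifluoromethyl member's reaction energy shifts by +1.3 kcal/mol, the 2-pyridyl member's by +2.6 kcal/mol; the difference was +3.2 kcal/mol and becomes +4.5 kcal/mol: a change of 1.3 kcal/mol.

Within the class (533 counted pairs from 315 reactions), one reaction energy shifts by 2.0 kcal/mol and a pair's difference by 0.5 kcal/mol (median sizes); in eight pairs out of ten the difference changes by 0.9 kcal/mol at most; of 414 pairs with a lower member in the gas phase, that member is still the lower in the conductor-like model of acetonitrile in 383, the other one in none, and the call is too close in 31; this pair was itself counted.

Given a further pair from this class, the difference in the gas phase is kept as the estimate in the conductor-like model of acetonitrile, with 0.9 kcal/mol either way covering eight cases out of ten; the ranking is kept in 383 of 414 ranked pairs; single reaction energies are shifted at least twice as much, 2.0 kcal/mol against 0.5 kcal/mol in the median; the 0.9 kcal/mol reflects how the differences scatter, not how accurate the continuum model is.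

The rule, applied to this pair, misses by 1.3 kcal/mol, outside the 0.9 kcal/mol allowed; the trifluoromethyl member stays the lower member, in the gas phase and in the conductor-like model of acetonitrile.

How often such an estimate holds was counted on some computed cases of the class; for further cases it may hold less often.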